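In `C[N-:7][N+:1]#[C:6]C(F)(F)F.CC(=O)[C:8]#[CH:5]>>CC(=O)[c:8]1[n:7](C)[n:1][c:6](C(F)(F)F)[cH:5]1` the bonds that have to be made are C6-C5 and N7-C8. As drawn, from left to right, this step is a 1,3-dipolar cycloaddition of a nitrile imine to an alkyne. The nitrile imine, `C[N-:7][N+:1]#[C:6]C(F)(F)F`, is an open chain of three reacting atoms, C6, N1 and N7. C6 is joined to N1 by a triple bond and carries a trifluoromethyl group; N1 bears the formal positive charge; N7 bears the formal negative charge and a methyl group. The alkyne, `[CH:5]#[C:8]C(C)=O`, has a terminal carbon, C5, with one hydrogen; C8, its other end, carries an acetyl group. The product, `CC(=O)[c:8]1[cH:5][c:6](C(F)(F)F)[n:1][n:7]1C`, is a pyrazole, a ring of five atoms with two neighbouring nitrogens, running N1, N7, C8, C5, C6 and closed by the two new bonds. In that ring N7, with its methyl group, is the neighbour of C8, with its acetyl group, and C5 stands between C8 and C6, the carbon with the trifluoromethyl group. As drawn, no bond breaks outright. What is gone are two triple bonds, C6-N1 and C5-C8, each drawn double in the ring, and the formal charges on N1 and N7. Both levels are run on one set of geometries, from B3LYP-D3(BJ)/def2-SVP; reaction energies are differences between the separate, relaxed molecules of the two sides; electronic energies in the gas phase are used throughout. At M06-2X/def2-TZVP this step's reaction energy is -121.1 kcal/mol; at ωB97M-V/def2-TZVP it is -123.6 kcal/mol; that is a shift of -2.5 kcal/mol. Over 384 counted steps of this class, the median shift is -4.0 kcal/mol, with eight of ten between -5.1 kcal/mol and -3.1 kcal/mol; this step is among those counted and lies over that span. With a further step of this class in hand, take 4.0 kcal/mol off the value at M06-2X/def2-TZVP, and the result estimates its reaction energy at ωB97M-V/def2-TZVP; the margin is 1.1 kcal/mol, as far as that span reaches from the median; that margin is on the change of level alone. This step by the rule: -121.1 kcal/mol less 4.0 kcal/mol comes to -125.1 kcal/mol; at ωB97M-V/def2-TZVP the calculation gives -123.6 kcal/mol, 1.5 kcal/mol away, outside the margin.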